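Look at what sits on the reacting atoms before you think about anything else. In `C[CH:9]=[N+:6]=[N-:3]` the chain runs C9, N6, N3. C9 carries a methyl group and one hydrogen, N6 in the middle has the formal positive charge, and N3 is the terminal nitrogen with the formal negative charge. In `CCO[C:5]#[CH:2]` a triple bond joins C5 and C2. C5 carries the ethoxy group, its oxygen attached directly, and C2 carries one hydrogen.

What can these two molecules do with each other? Each offers two ends, so you get two ways of joining them. Here is one: `C[CH:9]=[N+:6]=[N-:3].CCO[C:5]#[CH:2]>>CCO[C:5]1=[CH:2][C@@H:9](C)[N:6]=[N:3]1`. C9-C2 forms and N3-C5 forms, and C5 ends up bonded to nitrogen: this is the substituted carbon at nitrogen path. Here is the other: `C[CH:9]=[N+:6]=[N-:3].CCO[C:5]#[CH:2]>>CCO[C:5]1=[CH:2][N:3]=[N:6][C@@H:9]1C`. C9-C5 forms and N3-C2 forms, and C5 ends up bonded to C9: this is the substituted carbon at carbon path. Both drawn products hold a five-membered ring. On the substituted carbon at carbon path, the methyl and ethoxy groups end up on neighbouring ring atoms, and on the substituted carbon at nitrogen path, C2 stands between their two ring atoms.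

So what might you predict from the structures alone? The forecaster reasoned that C9 would be the nucleophilic end of the chain. It reasoned that lone-pair donation from the oxygen would leave C2 electron-rich and C5 electrophilic. The forecaster argued that C9 should pair with C5 and N3 with C2. It expected the adjacent oxygen to stabilise positive charge developing at C5. The forecaster thought that the other pairing would be mismatched. The neighbouring methyl and ethoxy groups should trim the preference somewhat. The forecaster judged that the electronic preference would still dominate, and that the substituted carbon at carbon path would have the lower barrier by a gap that it estimated.

One convention: unless the sentence names something else, read every energy as electronic energy at ωB97M-V/def2-TZVP on geometries from B3LYP-D3(BJ)/def2-SVP in the gas phase and every barrier as measured from the separated molecules. On the order of the two paths, the blind forecast that the substituted carbon at carbon path would have the lower barrier holds: the barrier in electronic energy above the separated molecules at ωB97M-V/def2-TZVP//B3LYP-D3(BJ)/def2-SVP in the gas phase on the substituted carbon at carbon path, 12.5 kcal/mol, is lower than that on the substituted carbon at nitrogen path, 15.3 kcal/mol. The blind forecast of 3.0 kcal/mol for the gap by which the substituted carbon at carbon path would lie below the other, both barriers taken in electronic energy above the separated molecules at ωB97M-V/def2-TZVP//B3LYP-D3(BJ)/def2-SVP in the gas phase, came out 0.2 kcal/mol too large, which counts as a hit.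

How wide is the gap between the paths? The barrier in electronic energy above the separated molecules at ωB97M-V/def2-TZVP//B3LYP-D3(BJ)/def2-SVP in the gas phase of the substituted carbon at carbon path lies 2.8 kcal/mol below that of the substituted carbon at nitrogen path. The substituted carbon at carbon path is favoured over the substituted carbon at nitrogen path, of the paths computed.

Now walk to the saddle points, where on each path the reacting atoms form a ring of five atoms. How far apart are the partners there? One saddle point shows 2.25 Å for C9-C2 and 2.51 Å for N3-C5 at the transition state of the substituted carbon at nitrogen path, and the other has 2.20 Å for C9-C5 and 2.47 Å for N3-C2 at the transition state of the substituted carbon at carbon path.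

How far have the bonds come at those points? Bond orders are Wiberg bond orders in the IAO basis, at B3LYP-D3(BJ)/def2-SVP. On that scale, the two paths are about the same in the mean share of their change in bond order that the two forming bonds have made and the synchronicity, all at the transition state. As for the place of the saddle points along the way, the transition state is early in both paths.

What about the far end of each path, the rings themselves? The reaction energy in electronic energy between the separate, relaxed molecules of the two sides at ωB97M-V/def2-TZVP//B3LYP-D3(BJ)/def2-SVP in the gas phase on the substituted carbon at nitrogen path, -67.9 kcal/mol, and that on the substituted carbon at carbon path, -68.4 kcal/mol, are about the same.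

Finally, go back to the method that supplied the geometries: the barrier in electronic energy above the separated molecules at B3LYP-D3(BJ)/def2-SVP in the gas phase on the substituted carbon at nitrogen path, 11.5 kcal/mol, is higher than that on the substituted carbon at carbon path, 9.6 kcal/mol.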